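`N#C[N:5]=[C:10]=[N:6]C#N.C[C:7](=[O:2])[OH:9]`

Three bonds are in question, N5-H9, C10-O2 and O9-H9, and the drawing has to settle what becomes of each: `N#C[N:5]=[C:10]=[N:6]C#N.C[C:7](=[O:2])[OH:9]>>C[C:7]([O:2]/[C:10]([NH:5]C#N)=[N:6]\C#N)=[O:9]`. Read atom by atom, N5-H9 forms, C10-O2 forms and O9-H9 breaks. The heavy atoms need checking too: O2-C7 drops to a single bond, C7-O9 rises to a double bond and N5-C10 drops to a single bond. As drawn, from left to right, this step is an addition of a carboxylic acid to a carbodiimide over a ring of six, giving the O-acylisourea.

What has to be known next? To begin with, where the structures come from: the saddle point and the minima on both sides were optimised at B3LYP-D3(BJ)/def2-SVP in the gas phase, and every other level here is a single point on those structures. Three questions stand open. How high is the barrier at the level of the geometry? How far apart in energy do the two ends of the path lie? And what do the other levels give for each?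

Read every energy as electronic energy at B3LYP-D3(BJ)/def2-SVP in the gas phase unless the sentence names something else, and every barrier as measured from the complex of the two partners. For this step the calculation finds a 13.3 kcal/mol barrier at B3LYP-D3(BJ)/def2-SVP in the gas phase, in electronic energy, above the complex of the two partners. The two ends of the path come with a -10.8 kcal/mol reaction energy at B3LYP-D3(BJ)/def2-SVP in the gas phase, in electronic energy, between the minima at the two ends of the path.

What does the dispersion term change at this saddle point? At B3LYP-D3(BJ)/def2-SVP, in electronic energy, the D3(BJ) dispersion term moves the barrier, counted from the complex of the two partners, by 0.6 kcal/mol, which counts as about the same.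

Now take the same structures once more, with that term left out and the basis set kept. What comes out there? This single point brings a 13.9 kcal/mol barrier at B3LYP/def2-SVP//B3LYP-D3(BJ)/def2-SVP in the gas phase, in electronic energy, above the complex of the two partners. For the two ends it has a -9.9 kcal/mol reaction energy at B3LYP/def2-SVP//B3LYP-D3(BJ)/def2-SVP in the gas phase, in electronic energy, between the minima at the two ends of the path.

Last come those structures with another basis set. This single point carries a 12.0 kcal/mol barrier at B3LYP/6-31G(d)//B3LYP-D3(BJ)/def2-SVP in the gas phase, in electronic energy, above the complex of the two partners. For the ends it has a -13.6 kcal/mol reaction energy at B3LYP/6-31G(d)//B3LYP-D3(BJ)/def2-SVP in the gas phase, in electronic energy, between the minima at the two ends of the path. How large is the shift against the level of the geometry? In electronic energy in the gas phase, the change from B3LYP-D3(BJ)/def2-SVP to B3LYP/6-31G(d)//B3LYP-D3(BJ)/def2-SVP lowers the barrier, counted from the complex of the two partners, by 1.3 kcal/mol.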